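`C[C:1](=[CH2:5])[CH-:3][N+:9](c1ccc([N+](=O)[O-])cc1)=[CH2:8]>>C[C:1]1=[CH:3][N:9](c2ccc([N+](=O)[O-])cc2)[CH2:8][CH2:5]1`

`COc1ccc([N+:9]([CH-:3][C:1](C)=[CH2:5])=[CH2:8])cc1>>COc1ccc([N:9]2[CH:3]=[C:1](C)[CH2:5][CH2:8]2)cc1`

The two reactions shown share their class: either one, taken from left to right as drawn, is a 1,5-electrocyclisation of a C-vinyl azomethine ylide.

One group separates the two reactions: the 4-nitrophenyl member has a nitro group where the 4-methoxyphenyl member has a methoxy group, each on the benzene ring attached to N9. The left-hand side of each reaction is an open chain with a formal positive charge on N9 and a formal negative charge on C3. N9 is bonded to the benzene ring and to C3, and it carries a double bond to the methylene carbon C8. C3 is joined by a single bond to C1, which bears a methyl group and a double bond to the methylene carbon C5. The right-hand side of each reaction is a five-membered ring holding one nitrogen atom. Its ring atoms run N9, C3, C1, C5, C8 and back to N9, and the formal charges on N9 and C3 are gone. The bond changes are the same in both reactions. C8-C5 forms and closes the ring. C3-C1 rises to a double bond. N9-C8 drops to a single bond, and C1-C5 drops to a single bond. No bond breaks outright. On both sides of each reaction, the changed group stands on the ring carbon para to the carbon that carries N9. It is further off from the atoms whose bonds change: on none of them and next to none of them. The benzene ring stands between the group and N9.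

Lower means further towards the negative; at 1.0 kcal/mol or less apart, two reaction energies are too close to call; right-hand side less left-hand side, taken between the reactant and the product, each at its lowest located minimum: that is either member's reaction energy; only the medium changes; the reaction energies stay electronic and at B3LYP-D3(BJ)/def2-SVP; the structures of reactants and products were optimised once, in the gas phase, and both media use them. For the reaction energy in the gas phase the calculation returns -50.9 kcal/mol for the 4-nitrophenyl member and -43.1 kcal/mol for the 4-methoxyphenyl member; the 4-nitrophenyl member's reaction energy is the lower of the two, by 7.8 kcal/mol. Taken in a conductor-like polarizable continuum model of toluene, the reaction energy is -51.7 kcal/mol in the 4-nitrophenyl member's case and -42.8 kcal/mol in the 4-methoxyphenyl member's: the 4-nitrophenyl member is lower in reaction energy by 8.9 kcal/mol. The 4-methoxyphenyl member's reaction energy less the 4-nitrophenyl member's equals the energy of an exchange on paper, in which the 4-methoxyphenyl member's reaction runs forwards and the 4-nitrophenyl member's backwards. On going from the gas phase to the conductor-like model of toluene the reaction energy of the 4-nitrophenyl member shifts by -0.8 kcal/mol, the one of the 4-methoxyphenyl member by +0.3 kcal/mol; with its sign, the difference is +7.8 kcal/mol before and +8.9 kcal/mol after the change, 1.1 kcal/mol apart. In this class, where 122 pairs of 78 reactions are counted, a pair's difference changes by a median of 0.4 kcal/mol, against 0.9 kcal/mol for a reaction energy alone, both as sizes; in eight pairs out of ten the change is 0.7 kcal/mol or less; for the 107 pairs that can be ranked in the gas phase, the ranking in the conductor-like model of toluene is the same in 100, reversed in none and too close to call in 7; this pair is part of that count. Given a further pair from this class, take the difference in the conductor-like model of toluene to be its value in the gas phase: within 0.7 kcal/mol of that value eight times out of ten; the ranking is kept in 100 of 107 ranked pairs; one reaction energy alone shifts by 0.9 kcal/mol in the median, at least double the 0.4 kcal/mol of a difference; what is measured is the change of medium, not the error of the continuum model. This pair: a change of 1.1 kcal/mol in the difference, outside the 0.7 kcal/mol that covers eight pairs in ten; the ranking is the same both times: the 4-nitrophenyl member lies lower in the gas phase and in the conductor-like model of toluene.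

How often such an estimate holds was counted on some computed cases of the class; for further cases it may hold less often.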